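`C[C:9](C)=[N:1][NH:4][C:5](=O)O>>C[C:9](C)=[N+:1]([C:5](=O)O)[NH-:4]` is the first reaction, `N[c:8]1[nH]c(O)[cH:11][cH:12]1>>N[C@@H:8]1N[C+](O)[CH:11]=[C-:12]1` is the second reaction.

The first reaction, what goes in. The reactant `C[C:9](C)=[N:1][NH:4][C:5](=O)O` is one open chain, the hydrazone of acetone with a carboxyl group on its outer nitrogen. C9 carries two methyl groups and a double bond to N1. N1 has a single bond to N4. N4 carries one hydrogen and the carboxyl carbon C5, and C5 in turn has a carbonyl oxygen and a hydroxyl group. There is no formal charge anywhere on the left side. Bonds to hydrogen, counted off the drawing: six in the two methyl groups, one on N4, one in the hydroxyl group, eight altogether.

What changes in it. One bond forms and one breaks. C5-N1 forms and N4-C5 breaks. The whole carboxyl group walks from one nitrogen to the neighbouring nitrogen, and the nitrogen-nitrogen bond it walks along stays where it is. In the product `C[C:9](C)=[N+:1]([C:5](=O)O)[NH-:4]`, N1 has three partners, C9, N4 and C5, and a formal positive charge. N4 keeps its hydrogen, has N1 for its sole heavy neighbour and carries a formal negative charge. The double bond from C9 to N1 is drawn on both sides of the arrow. The two methyl groups, the carbonyl oxygen and the hydroxyl group are drawn unchanged too. New at the end is a pair of opposite formal charges on two adjacent nitrogens. All eight bonds to hydrogen stand on the right exactly where they stood on the left.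

All barriers here stand at ωB97M-V/def2-TZVP on geometries from B3LYP-D3(BJ)/def2-SVP in the gas phase; each barrier is counted from the minimum at the reactant end of the path. A frequency calculation at B3LYP-D3(BJ)/def2-SVP gives the zero-point and thermal terms; the temperature is 298.15 K. The first reaction's barrier in kcal/mol: electronic energy 62.1; with zero-point energy 59.5; enthalpy 59.8; free energy (harmonic, 1 atm) 58.2; free energy (low modes after Grimme, 1 M) 59.0.

The second reaction, what goes in. The reactant `N[c:8]1[nH]c(O)[cH:11][cH:12]1` is a pyrrole, a five-membered ring of four carbons and one nitrogen. Going round the ring: C8 bears an amino group, then comes the ring nitrogen with its hydrogen, then a carbon with a hydroxyl group, then C11 with one hydrogen, then C12 with the hydrogen H12, and C12 is bonded back to C8. Again the left side has no formal charge. Bonds to hydrogen off the drawing: two in the amino group, one on the ring nitrogen, one in the hydroxyl group, one on C11, one on C12, six altogether.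

What changes in it. C12-H12 breaks and C8-H12 forms. H12 goes from one ring carbon to the ring carbon beside it, a move between two atoms that are themselves bonded. C8-C12 drops to a single bond. C12-C11 rises to a double bond. In the product `N[C@@H:8]1N[C+](O)[CH:11]=[C-:12]1`, C8 has four single bonds, to the amino nitrogen, the ring nitrogen, C12 and the former H12, and it is drawn as a stereocentre. C12 is left with a formal negative charge and two ring neighbours, C8 and C11. The carbon with the hydroxyl group carries a formal positive charge. The ring still has five members, and on the right it is drawn with just one double bond, the one between C11 and C12. The amino group, the hydroxyl group and the hydrogen on the ring nitrogen are drawn unchanged.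

The barrier of the second reaction, kind by kind, in kcal/mol: 65.8 (electronic energy), 63.3 (with zero-point energy), 62.8 (enthalpy), 64.3 (free energy, harmonic, 1 atm), 63.9 (free energy, low modes after Grimme, 1 M). From 1 atm to 1 M neither free-energy barrier moves: in each reaction one species becomes one saddle point. Apart from the standard state, the last step moves the first reaction's barrier by +0.8 and the second's by -0.4 kcal/mol: the low modes' treatment after Grimme.

Now the two drawings next to each other. Alike: each starts as one neutral molecule free of formal charges and ends as one molecule with a plus and a minus. In each, one bond forms and one breaks, the thing that migrates lands on the atom adjacent to its old place, and the bond between old and new place remains. In each, the atom that is left behind ends with the negative charge: N4 in the first reaction. C12 plays that part in the second reaction. Where they part: one is an open chain, the other a ring. What migrates is a carboxyl group of four atoms in one case and a lone hydrogen in the other. The move runs from nitrogen to nitrogen in the chain and from carbon to carbon in the ring. In the first reaction the receiving atom N1 takes the positive charge, right beside the negative N4. In the second reaction the receiving atom C8 stays neutral, and the positive carbon is separated from C12 by C11. There are other differences in the drawings besides, methyl groups here, an amino group there.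

Read side by side off the drawings, one or more of the bonds that form or break in the second reaction end at a hydrogen atom, in the first reaction none does; both start from one molecule and end as one. Carboxyl migration against hydrogen migration: in electronic energy the second reaction's barrier is the higher by 3.7 kcal/mol, in free energy (low modes after Grimme, 1 M) by 4.9 kcal/mol: the gap has grown by 1.2 kcal/mol. For the carboxyl group that goes from N4 to N1, -2.6 kcal/mol is the first reaction's zero-point step; the 5,257 reactions from one molecule with no hydrogen among the atoms whose bonds form or break have a median of -1.9, with the first tenth at -3.3 and the last at -0.8 kcal/mol: it lies between the two tenths. With H12 going from C12 to C8, -2.5 kcal/mol is the second reaction's zero-point step; the 830 reactions from one molecule, where a hydrogen goes from carbon to carbon, have a median of -3.7, with the first tenth at -5.2 and the last at -2.7 kcal/mol: it lies above the last. Put the two migrations next to each other and adding zero-point energy moves the first reaction's barrier by -2.6 and the second's by -2.5 kcal/mol: about the same step in both. Back to the bonds to hydrogen counted above: the first reaction has eight modes above 2,500 cm-1 in the reactant and eight at the saddle point; the second has six and five; in both the first count equals the number of bonds to hydrogen atoms; in the second reaction one bond to hydrogen breaks, C12-H12, and one such mode is missing at the saddle point; in the first reaction none breaks and none is missing. C12-H12 is the bond to hydrogen that breaks, and of the two zero-point steps the modes above 2,500 cm-1 give -0.3 in the first reaction and -4.7 kcal/mol in the second, 4.4 kcal/mol apart, the lower in the second reaction; all other modes together give -2.3 in the first and +2.2 kcal/mol in the second. For the carboxyl migration, with its eight bonds to hydrogen kept from left to right, in the first reaction no such mode is missing, and all other modes together take 2.3 kcal/mol. My pair sets a carboxyl migration beside a hydrogen migration: in 79 of 100 pairs of this kind the zero-point step is the lower where a hydrogen is among the atoms whose bonds form or break; in this pair the two steps are about the same.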